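`C1CC1[C:7]([CH:3]=[CH2:2])=[CH2:8].O=C[CH:9]=[CH2:4]`

What happens to the reaction of a diene with `[CH2:4]=[CH:9]C=O` when the cyclopropyl group on C7 is replaced by a methylsulfonyl group?

Begin with what stays the same. The partner in both reactions is `[CH2:4]=[CH:9]C=O`. In both, C2-C9 and C8-C4 form, and C9-C4 drops to a single bond. Inside the diene, C2-C3 and C7-C8 each drop to a single bond, while C3-C7 rises to a double bond. The product in both cases holds a six-membered ring. At the transition state of each member the reacting atoms form a ring of six atoms, endo, with the aldehyde's carbonyl group s-cis to the C9-C4 double bond.

What differs is the group on C7: `[CH2:2]=[CH:3][C:7](=[CH2:8])C1CC1` carries the cyclopropyl group, and `[CH2:2]=[CH:3][C:7](=[CH2:8])S(C)(=O)=O` carries the methylsulfonyl group. C7 forms no new bond to the partner, yet it is a reacting atom, with C3-C7 and C7-C8 both changing. It also stands next to C8, one end of the new bond C8-C4.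

Three questions are open. How high is each barrier? How long is each new bond at the transition state? What charge sits on the reacting atoms?

A word on the convention for the energies: the level is ωB97M-V/def2-TZVP//B3LYP-D3(BJ)/def2-SVP in the gas phase and the energies are given in electronic energy, unless something else is named; a barrier is counted from the separated molecules. As for the barrier, from the methylsulfonyl member to the cyclopropyl member the barrier in electronic energy above the separated molecules at ωB97M-V/def2-TZVP//B3LYP-D3(BJ)/def2-SVP in the gas phase goes up by 1.5 kcal/mol, from 13.2 kcal/mol to 14.7 kcal/mol.

Now look at the transition states. For these, charges are IAO charges and bond orders are Wiberg bond orders in the IAO basis, at B3LYP-D3(BJ)/def2-SVP. The transition state is early in both members.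

The group stands on C7, next to C8. The bond to look at next is C8-C4. The cyclopropyl member has lengths of 2.63 Å for C2-C9 and 2.07 Å for C8-C4 at the transition state of the cyclopropyl member. The methylsulfonyl member has lengths of 2.55 Å for C2-C9 and 2.10 Å for C8-C4 at the transition state of the methylsulfonyl member. Set side by side, the two members are about the same in the C8-C4 distance, the charge on C2, the charge on C8 and the charge on C4, all at the transition state.

Now turn to C2-C9, whose carbon C2 stands two bonds from C7. Within each member, C8-C4 is further along than C2-C9 at the transition state of the cyclopropyl member, and at the transition state of the methylsulfonyl member, C2-C9 is less advanced than C8-C4. At the partner's end of that bond, the charge on C9 at the transition state of the cyclopropyl member, -0.21 e, is more negative than that at the transition state of the methylsulfonyl member, -0.18 e.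

Where does each reaction end? In the calculation, the reaction energy in electronic energy between the separate, relaxed molecules of the two sides at ωB97M-V/def2-TZVP//B3LYP-D3(BJ)/def2-SVP in the gas phase for the methylsulfonyl member, -49.6 kcal/mol, is lower than that for the cyclopropyl member, -46.0 kcal/mol. Beside these energies stands a second pair of barriers, and the barrier in electronic energy above the separated molecules at B3LYP-D3(BJ)/def2-SVP in the gas phase for the methylsulfonyl member, 5.5 kcal/mol, and that for the cyclopropyl member, 5.9 kcal/mol, are about the same.

Come back now to C2-C9 across the pair: C2-C9 at the transition state of the methylsulfonyl member, 2.55 Å, is shorter than that bond at the transition state of the cyclopropyl member, 2.63 Å. Does that distance go along with the barrier?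

In this pair the lower barrier in electronic energy above the separated molecules at ωB97M-V/def2-TZVP//B3LYP-D3(BJ)/def2-SVP in the gas phase goes with the shorter C2-C9 distance at the transition state.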